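Let us start with what you can read off the drawing of `C/[N:2]=[C:7](\C)[C:1](C)=[C:4]=O`. N2 carries a methyl group and is doubly bonded to C7. C7 has a methyl group of its own and is joined to C1. C1 also bears a methyl group and is the inner end of the ketene unit, whose central carbon is C4, with the oxygen beyond it. Now look at `C[N:2]1[C:4](=O)[C:1](C)=[C:7]1C`. What is new? The bond N2-C4 forms, and the four atoms N2, C7, C1 and C4 make a ring. On paper, C7-N2 drops to a single bond, C7-C1 rises to a double bond, and C1-C4 drops to a single bond. The oxygen stays doubly bonded to C4.

What would you expect from these structures alone? A forecaster who saw no number reasoned as follows. It reasoned that a single new bond with nothing broken should need a single transition state, so the path would run in one go. The forecaster argued that the lone pair on nitrogen could reach the central ketene carbon without much twisting, and that this should keep the climb well under that of an all-carbon closure. The forecaster thought that the small ring and the lost cumulated system would cost energy, so the product should lie above the reactant. The forecaster concluded that the transition state would therefore be displaced toward the product, with the ring largely assembled. Weighing help against cost, it guessed a barrier of middling height.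

Now we walk the path. Two conventions come up front. For the energies, what follows is electronic energy at B3LYP-D3(BJ)/def2-SVP in the gas phase wherever nothing else is named, with each barrier counted from the minimum at the reactant end of the path. For the bonds, by bond order is meant the Wiberg bond order in the IAO basis.

Where do nitrogen and the ketene carbon stand at the start of the stretch? The calculation gives this answer: 2% into the stretch of the path in which the bonds change, the electronic energy at B3LYP-D3(BJ)/def2-SVP in the gas phase stands at 3.9 kcal/mol above the minimum at the reactant end of the path; N2-C4 is 2.38 Å long (bond order 0.11).

Where is the top? According to the calculation, the transition state comes at 56% of the stretch of the path in which the bonds change. On that question of position, the blind forecast that the transition state would be late does not hold: judged by how far the bond changes have come, the transition state is central.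

How high is the top? The calculation gives an 11.4 kcal/mol barrier in electronic energy above the minimum at the reactant end of the path at B3LYP-D3(BJ)/def2-SVP in the gas phase. On the same geometries, the second level gives a 13.2 kcal/mol barrier in electronic energy above the minimum at the reactant end of the path at ωB97M-V/def2-TZVP//B3LYP-D3(BJ)/def2-SVP in the gas phase. As for the height, the blind forecast of 18.0 kcal/mol for the barrier in electronic energy above the minimum at the reactant end of the path at B3LYP-D3(BJ)/def2-SVP in the gas phase came out 6.6 kcal/mol too high.

Past the top, keep your eye on the same pair of atoms and ask what the ring looks like near the product end. There the calculation finds that 96% into the stretch of the path in which the bonds change, the electronic energy at B3LYP-D3(BJ)/def2-SVP in the gas phase stands at 4.7 kcal/mol above the minimum at the reactant end of the path; N2-C4 is 1.52 Å long (bond order 0.88).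

One question remains: do the four bonds change in one sweep or in separate episodes? On the shape of the path, the blind forecast that the path would run in one stage holds: along the path the bonds change in one stage.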